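`CO[C:4]1=[C:8](C=O)[C@H:7]2CC[C@@H:9]1[C:6]2=[O:2]>>CO[C:4]1=[CH:9]CC[CH:7]=[C:8]1C=O.[C-:6]#[O+:2]`

`CO[C:4]1=[C:8](c2cccnc2)[C@H:7]2CC[C@@H:9]1[C:6]2=[O:2]>>CO[C:4]1=[CH:9]CC[CH:7]=[C:8]1c1cccnc1.[C-:6]#[O+:2]`

Read from left to right, both reactions drawn here are of one class: each is a cheletropic loss of carbon monoxide from a cyclic ketone to a diene.

The two structures differ at one position: C8 carries a formyl group in the formyl member and a 3-pyridyl ring in the 3-pyridyl member. Each reactant is a bicyclic ketone with C7 and C9 as its bridgeheads. The carbonyl carbon C6, double-bonded to O2, forms a one-atom bridge between them. Two methylene groups link the bridgeheads on one side, and the C4-C8 double bond links them on the other, with C4 bonded to C9 and C8 bonded to C7. C4 bears a methoxy group in both members.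

The same bonds change in both reactions. C7-C6 and C9-C6 break, and the drawing shows no bond forming between atoms that were unbonded. C7-C8 rises to a double bond, C4-C9 rises to a double bond, and C8-C4 drops to a single bond. C6-O2, drawn double in the reactant, is drawn triple in the product.

The varied group sits directly on C8, an atom whose double bond changes partner. C8 is also next to the bridgehead C7, which loses its bond to C6. The products of each reaction are carbon monoxide and a six-membered ring holding the diene, with the methoxy group on C4 and the varied group on C8.

A gap is called only where it is larger than 1.0 kcal/mol; the two barriers have one kind of zero: the reactant at its lowest located minimum; every barrier below is an electronic energy at B3LYP-D3(BJ)/def2-SVP; the geometries come from the gas phase for both media.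

In the gas phase one finds a barrier of 35.2 kcal/mol for the formyl member and of 36.6 kcal/mol for the 3-pyridyl member: the formyl member has the lower one, by 1.4 kcal/mol.

The barriers in a conductor-like polarizable continuum model of acetonitrile are 35.5 kcal/mol for the formyl member and 38.7 kcal/mol for the 3-pyridyl member: the two lie 3.2 kcal/mol apart, and the formyl member has the lower barrier.

From the gas phase to the conductor-like model of acetonitrile the formyl member's barrier moves by +0.3 kcal/mol and the 3-pyridyl member's by +2.1 kcal/mol: the gap (the 3-pyridyl member's barrier less the formyl member's) goes from +1.4 kcal/mol to +3.2 kcal/mol and so moves by 1.8 kcal/mol.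

With 320 pairs of 264 reactions of this class counted, a single barrier moves by a median of 2.0 kcal/mol, the gap of a pair by a median of 0.3 kcal/mol, signs left aside; eight of ten gaps keep within 0.6 kcal/mol; where the gap is called in the gas phase, in 131 pairs, the order holds in the conductor-like model of acetonitrile in 116, turns in none and is too close to call in 15; this pair is one of those counted.

As for a further pair of this class, the gap in the gas phase stands for the gap in the conductor-like model of acetonitrile, give or take 0.6 kcal/mol in eight cases of ten; the barriers themselves move at least twice as far: 2.0 kcal/mol in the median against 0.3 kcal/mol; these numbers leave aside how near the continuum model comes to the truth.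

For this pair the gap's move is 1.8 kcal/mol: beyond the 0.6 kcal/mol of eight in ten; the pair's order holds: the formyl member has the lower barrier in the gas phase and in the conductor-like model of acetonitrile.

How often such an estimate holds was counted on some computed cases of the class; for further cases it may hold less often.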